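The bonds to be made and broken are named by the labels of the reaction as drawn: `[Cl:7][C:5][Cl:9].COC(=O)[C:4]1=[CH:3]CCCC1=O>>COC(=O)[C@:4]12C(=O)CCC[C@H:3]1[C@:5]2([Cl:7])[Cl:9]`. As drawn, from left to right, this step is an addition of a singlet carbene to an alkene (cyclopropanation). Two bonds form, C5-C4 and C5-C3, and none is drawn as breaking; the C4-C3 double bond drops to a single bond. On the left stand two separate molecules. One is dichlorocarbene, in which C5 carries Cl7 and Cl9 and nothing else. The other has a six-membered ring of C4, C3, three methylene carbons and a ketone carbon. C4 carries a methyl ester group and is bonded to the ketone carbon; C3 carries one hydrogen and is bonded to a methylene carbon. On the right stands one molecule with two fused rings. C3, C4 and C5 make up a new three-membered ring, which shares the C4-C3 bond with the six-membered ring. C5 is now a ring carbon with four bonds, two of them to chlorine. C4 has four bonds to carbon: to C3, to C5, to the ketone carbon and to the ester carbon. Both levels are run on one set of geometries, from B3LYP-D3(BJ)/def2-SVP; a reaction energy is the difference between the separate, relaxed molecules of the two sides; the energies are electronic, in the gas phase. For this step the calculation gives a reaction energy of -64.3 kcal/mol at M06-2X/def2-TZVP and of -62.8 kcal/mol at ωB97M-V/def2-TZVP: the reaction energy shifts by +1.5 kcal/mol. Within the class, over 134 counted steps, shifts run from +2.3 kcal/mol to +3.4 kcal/mol in eight cases of ten, with a median of +2.9 kcal/mol; this step is among those counted and lies under that span. As to a further step of the class, add 2.9 kcal/mol to its reaction energy at M06-2X/def2-TZVP to estimate the one at ωB97M-V/def2-TZVP, allowing 0.6 kcal/mol (how far the span above reaches from its median); that margin is on the change of level alone. For this step the rule yields -64.3 kcal/mol plus 2.9 kcal/mol, that is -61.4 kcal/mol; the calculation at ωB97M-V/def2-TZVP has -62.8 kcal/mol; the difference, 1.4 kcal/mol, is outside the margin.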